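A: The forecaster could see the structures, the bonds that change, the level and the medium, but it could see no number of the calculation.

B: What was the step in front of it?

A: As drawn, the step is `CC([C@@:8]1(CCN2C[C@@H]3c4c([C@@H]2[CH2:3]1)cccc4-c1ccccc1CC3)[O:2][C:9](=[O:7])C)(C)C>>[C:9](=[O:2])(C)[OH:7].N12[C@H](c3cccc4c3[C@@H](C2)CCc2c-4cccc2)[CH:3]=[C:8](CC1)C(C)(C)C`.

B: What kind of step is that?

A: The reaction is a loss of acetic acid from an acetate.

B: Which atoms matter?

A: C8 carries the tert-butyl group and the acetate oxygen O2, and its ring neighbour C3 carries H3. O2-C8 and C3-H3 break, O7-H3 forms, C8-C3 and C9-O2 become double, and C9-O7 becomes single.

B: What did the forecaster make of C8?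

A: The forecaster pictured C8 as a tertiary, cation-like centre at the saddle point. It expected O2-C8 to stretch on that account.

B: And the proton?

A: The forecaster judged the acetate-like oxygen quite basic, so it expected substantial proton transfer at the saddle point.

B: Where did that leave the height of the step?

A: The forecaster reasoned that alkyl groups on C8 should stabilise the positive charge. It thought that flattening C8 should bring relief to the tert-butyl group. It expected the pull of the amine-bearing carbon and the ring's limit on aligning C3-H3 to work slightly against this. The forecaster concluded that this ester should react somewhat more easily than a simple tertiary acetate.

B: What do the numbers rest on?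

A: Behind both geometries and energies stands the neural network potential OrbMol v2. The potential was built to copy ωB97M-V/def2-TZVPD. A small network taught on related steps at the potential's target DFT level corrected each electronic energy. The zero is the minimum on the reactant side, in gas-phase electronic energy.

B: How high is the step, then?

A: The calculated step has a 41.7 kcal/mol barrier, and the blind forecast of 39.0 kcal/mol for the barrier ended up 2.7 kcal/mol too low. The path was followed from a single starting conformer.

B: And the products against the reactant?

A: This step carries an energy of reaction of 7.6 kcal/mol, from start to end of the path, the products lying together as one complex.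

B: Now the saddle point. What happens around C9?

A: Wiberg bond orders are those of GFN2-xTB. The calculation assigns C9-O7 with a bond order of 1.41 in the transition state and C9-O2 with a bond order of 1.52. The two ring carbons show C8-C3 with a bond order of 1.35.

B: What of the bond that gives up H3?

A: The optimised reactant has C3-H3 measuring 1.08 Å at the reactant end of the path. Beside it stand C3-H3 at 1.25 Å in the transition structure and C3-H3 with a bond order of 0.53.

B: And the bond to the acetate oxygen?

A: The reactant geometry has O2-C8 of length 1.47 Å at the reactant end. Its bond order comes out as O2-C8 with a bond order of 0.18 at the transition state. The computed geometry there has O2-C8 at 2.22 Å at the saddle point, and the forecast of 2.42 Å for O2-C8 lay 0.20 Å too long.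

B: That leaves the bond that forms to H3.

A: Acetic acid has an O7-H3 distance of 0.98 Å at the product end of the path. The saddle point gives O7-H3 with a bond order of 0.28 in the transition structure. The same structure has O7-H3 at 1.41 Å at the saddle. The forecast of 1.30 Å for O7-H3 lay 0.11 Å too short. Zero-point energy is not part of the electronic energies, while a hydrogen moves in this step.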